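`C[C@@H:1]1[CH:3]=[C:8](C2CC2)[O:2]1>>C/[CH:1]=[CH:3]/[C:8](C1CC1)=[O:2]` is the cyclopropyl member, and `C[Si](C)(C)C[C:8]1=[CH:3][C@H:1](C)[O:2]1>>C[Si](C)(C)C[C:8](/[CH:3]=[CH:1]/C)=[O:2]` is the (trimethylsilyl)methyl member. The pair shown is made of two reactions of a single class: from left to right as drawn, a four-electron ring opening of a 2H-oxete each time.

Both reactions start from a four-membered ring of C1, O2, C8 and C3, with a methyl group on C1. On the left-hand side, C8 is joined to C3 by a double bond and to O2 by a single bond, and O2 is joined to C1 by a single bond. On the right-hand side the ring is gone, and each member is an open-chain ketone. O2-C1 breaks, and no other bond is lost outright. O2-C8 rises to a double bond, the carbonyl of the ketone. C3-C1 rises to a double bond, and C8-C3 drops to a single bond. C1 is a stereocentre on the left-hand side and an alkene carbon on the right-hand side. The one group that is changed stands on C8: a cyclopropyl ring in the cyclopropyl member, a (trimethylsilyl)methyl group in the (trimethylsilyl)methyl member. On each side this group is attached directly to an atom whose bonds change: a ring carbon on the left, the carbonyl carbon on the right. In the (trimethylsilyl)methyl member a methylene carbon links C8 to the silicon atom, which stands further off.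

Neither the kind of energy nor the medium changes: each number is an electronic reaction energy in the gas phase; one definition serves both members: right-hand side less left-hand side, taken between the reactant and the product, each at its lowest located minimum; reactants and products keep the structures optimised at B3LYP-D3(BJ)/def2-SVP, at whichever level their energy is computed; two reaction energies within 1.0 kcal/mol of each other are too close to call; otherwise the more negative one is named as the lower. The reaction energies at B3LYP/def2-SVP are -29.1 kcal/mol (the cyclopropyl member) and -27.5 kcal/mol (the (trimethylsilyl)methyl member); the difference comes to 1.6 kcal/mol, and the lower value belongs to the cyclopropyl member. At B3LYP-D3(BJ)/def2-SVP, -29.4 kcal/mol is computed as the reaction energy of the cyclopropyl member, -28.2 kcal/mol as that of the (trimethylsilyl)methyl member; the difference comes to 1.2 kcal/mol, and the lower value belongs to the cyclopropyl member. The difference, the (trimethylsilyl)methyl member's reaction energy less the cyclopropyl member's, is what a formal exchange would cost or give: the (trimethylsilyl)methyl member's reaction forwards together with the cyclopropyl member's backwards. Between B3LYP/def2-SVP and B3LYP-D3(BJ)/def2-SVP the shifts in reaction energy are -0.3 kcal/mol for the cyclopropyl member, -0.7 kcal/mol for the (trimethylsilyl)methyl member; that takes the difference from +1.6 kcal/mol to +1.2 kcal/mol: a change of 0.4 kcal/mol. The count for this class covers 368 pairs built from 264 reactions: signs aside, the median is 0.6 kcal/mol for a reaction energy's shift and 0.3 kcal/mol for a difference's change, and 0.6 kcal/mol bounds the change in eight pairs out of ten; for the 310 pairs that can be ranked at B3LYP/def2-SVP, the ranking at B3LYP-D3(BJ)/def2-SVP is the same in 297, reversed in none and too close to call in 13; this pair is part of that count. Looking ahead to the next pair of this class, the difference at B3LYP-D3(BJ)/def2-SVP can be put equal to the one at B3LYP/def2-SVP, a rule that is off by 0.6 kcal/mol or less eight times out of ten; in 297 of the 310 ranked pairs the lower member stays the same; the 0.3 kcal/mol of a difference compares with 0.6 kcal/mol for a reaction energy on its own: at least double; what is measured is the change of level, not the error of either level. This pair's own difference changes by 0.4 kcal/mol between the two settings, within the rule's 0.6 kcal/mol; and the cyclopropyl member keeps the lower reaction energy from B3LYP/def2-SVP to B3LYP-D3(BJ)/def2-SVP.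

How often such an estimate holds was counted on some computed cases of the class; for further cases it may hold less often.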